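`c1cc[c:4]([O:1][C:3](C2OCCO2)=[S:9])cc1`

C4-S9 has to form and C4-O1 has to break in `c1cc[c:4]([O:1][C:3](C2OCCO2)=[S:9])cc1>>c1cc[c:4]([S:9][C:3](C2OCCO2)=[O:1])cc1`. Those are the two bonds that the drawing marks as made and lost. Read the left side: C4 is a carbon of the benzene ring, and O1 joins it to C3. C3 carries S9 as a double bond, and its third neighbour is a carbon of a second ring. That second ring is saturated, has five members, two of them oxygen, and stands unchanged on both sides of the arrow.

Now read the right side: the benzene ring hangs on S9, S9 is joined to C3, and C3 carries O1 as a double bond. As drawn, O1-C3 rises to a double bond and C3-S9 drops to a single bond in the same step. The drawings on both sides keep C3 bonded to O1 and S9. S9 is the atom that receives the ring, and O1 is the atom that gives it up. Reactant and product are isomers, and neither carries a formal charge. The step drawn here, read from left to right, is a 1,3 shift of an aryl group from oxygen to sulfur in O-aryl thiono compounds.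

Two conventions apply from here on. Unless something else is named, an energy here is an electronic energy at B3LYP-D3(BJ)/def2-SVP in the gas phase and a barrier is counted from the minimum at the reactant end of the path. By bond order is meant the Wiberg bond order in the IAO basis. The path runs in one stage.

The bonds to watch along the path are C4-S9 and C4-O1, and C4 is the atom they share. Where do these two bonds stand at a point on the climb? In the calculation, once 26% of the stretch of the path in which the bonds change lies behind, the electronic energy at B3LYP-D3(BJ)/def2-SVP in the gas phase has come to 34.1 kcal/mol above the minimum at the reactant end of the path; C4-S9 measures 2.45 Å (bond order 0.21), C4-O1 measures 1.67 Å (0.72).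

Where does the transition state lie? The transition state comes at 48% of the stretch of the path in which the bonds change.

What do C4-S9 and C4-O1 measure at that point? In the calculation, once 48% of the stretch of the path in which the bonds change lies behind, the electronic energy at B3LYP-D3(BJ)/def2-SVP in the gas phase has come to 42.9 kcal/mol above the minimum at the reactant end of the path; C4-S9 measures 2.32 Å (bond order 0.52), C4-O1 measures 1.90 Å (0.41).

How high is the saddle point? The calculation gives a 42.9 kcal/mol barrier in electronic energy above the minimum at the reactant end of the path at B3LYP-D3(BJ)/def2-SVP in the gas phase. Beside it stands a 45.1 kcal/mol barrier in electronic energy above the minimum at the reactant end of the path at ωB97M-V/def2-TZVP//B3LYP-D3(BJ)/def2-SVP in the gas phase.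

Is this transition state early, central or late? Early or late is judged here by the bond orders: on average the two forming and breaking bonds have come 54% of their way at the transition state (early under 40%, late over 60%), which makes it central; the place on the way, in per cent of the stretch, is a second measure.

And on the descent from the transition state, where do C4-S9 and C4-O1 stand? On the computed path, once 76% of the stretch of the path in which the bonds change lies behind, the electronic energy at B3LYP-D3(BJ)/def2-SVP in the gas phase has come to 31.3 kcal/mol above the minimum at the reactant end of the path; C4-S9 measures 2.15 Å (bond order 0.84), C4-O1 measures 2.14 Å (0.11). The point at 76% of that stretch is not the path's end: its energy stands 42.2 kcal/mol above the minimum at the product end of the path. For the whole step, the calculation finds a reaction energy that comes to -10.9 kcal/mol in electronic energy between the minima at the two ends of the path at B3LYP-D3(BJ)/def2-SVP in the gas phase.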